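As drawn, the alkyne `Fc1cc(F)cc(C[C:1]#[CH:9])c1` has two distinct carbons in its triple bond. C9 is the terminal carbon and carries a single hydrogen atom. C1 carries a methylene group, and that methylene links it to a benzene ring with two fluorine atoms, each meta to the methylene. The partner `[N-:8]=[N+:4]=[O:7]` is a chain of three atoms: O7 at one end, N8 at the other, and N4 in the centre. N4 bears the formal positive charge and N8 the formal negative charge. The reaction for one orientation is drawn as `[N-:8]=[N+:4]=[O:7].Fc1cc(F)cc(C[C:1]#[CH:9])c1>>Fc1cc(F)cc(C[c:1]2[o:7][n:4][n:8][cH:9]2)c1`.

The two ends of the chain can meet the two carbons of the triple bond in two ways, so the fork here is one of orientation. On the substituted carbon at oxygen path, O7-C1 and N8-C9 form, and the product is `Fc1cc(F)cc(C[c:1]2[cH:9][n:8][n:4][o:7]2)c1`. On the substituted carbon at nitrogen path, O7-C9 and N8-C1 form, and the product is `Fc1cc(F)cc(C[c:1]2[cH:9][o:7][n:4][n:8]2)c1`. Each product is a five-membered ring holding O7, N4, N8, C1 and C9. The two rings differ in the neighbour of the carbon that bears the methylene: oxygen in the first, nitrogen in the second.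

The forecaster reasoned that the filled orbital of the alkyne would have its larger lobe on C9. It expected that the partial bond to C9 would be the stronger one. The bond to C1 should stay long at the transition state. The forecaster judged that N8 would be the larger, softer end of the chain and O7 the compact, hard end. It reasoned that N8 would suit C1 because that bond would still be long. It thought that the compact O7 would pair well with C9. The forecaster expected that the path with nitrogen on the substituted carbon would have the lower barrier.

Energies are given in electronic energy at ωB97M-V/def2-TZVP//B3LYP-D3(BJ)/def2-SVP in the gas phase, unless something else is named, and a barrier is counted from the separated molecules. The blind forecast that the substituted carbon at nitrogen path would have the lower barrier does not hold: the barrier in electronic energy above the separated molecules at ωB97M-V/def2-TZVP//B3LYP-D3(BJ)/def2-SVP in the gas phase on the substituted carbon at oxygen path, 28.3 kcal/mol, and that on the substituted carbon at nitrogen path, 29.1 kcal/mol, are about the same.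

The two saddle points come next. Bond orders are Wiberg bond orders in the IAO basis and charges are IAO charges, at B3LYP-D3(BJ)/def2-SVP. At each transition state the reacting atoms form a ring of five atoms. With oxygen on the substituted carbon, O7-C1 stands at 22% of its change in bond order at the transition state of the substituted carbon at oxygen path, and N8-C9 stands at 32% of its change in bond order. With nitrogen on the substituted carbon, O7-C9 stands at 25% of its change in bond order at the transition state of the substituted carbon at nitrogen path, and N8-C1 stands at 30% of its change in bond order.

With both saddle points in view, the two barriers can be set against each other. The barrier in electronic energy above the separated molecules at ωB97M-V/def2-TZVP//B3LYP-D3(BJ)/def2-SVP in the gas phase of the substituted carbon at nitrogen path and that of the substituted carbon at oxygen path lie 0.8 kcal/mol apart, which counts as about the same. The substituted carbon at oxygen path and the substituted carbon at nitrogen path lie too close to name a winner.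

Two questions remain on the saddle points themselves: where they stand along the paths, and how charge is spread over the reacting atoms. As to position, the transition state is early in both paths. With oxygen on the substituted carbon, the charges are -0.29 e on O7 at the transition state of the substituted carbon at oxygen path, 0.03 e on C1 and -0.21 e on C9. With nitrogen on the substituted carbon, the charges are -0.27 e on O7 at the transition state of the substituted carbon at nitrogen path, -0.16 e on C9 and -0.02 e on C1. The remaining terminal atom can be compared directly across the two paths: the charge on N8 at the transition state of the substituted carbon at oxygen path, -0.14 e, and that at the transition state of the substituted carbon at nitrogen path, -0.16 e, are about the same.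

Turning from the saddle points to the rings that result, the reaction energy in electronic energy between the separate, relaxed molecules of the two sides at ωB97M-V/def2-TZVP//B3LYP-D3(BJ)/def2-SVP in the gas phase on the substituted carbon at oxygen path, -45.8 kcal/mol, and that on the substituted carbon at nitrogen path, -45.3 kcal/mol, are about the same. The final comparison concerns the method behind the geometries: the barrier in electronic energy above the separated molecules at B3LYP-D3(BJ)/def2-SVP in the gas phase on the substituted carbon at nitrogen path, 23.8 kcal/mol, is higher than that on the substituted carbon at oxygen path, 22.7 kcal/mol.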